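In `CC(=O)[C:9]#[N+:1][N-:8]C.C1C[C:3](=[O:7])C1>>CC(=O)[C:9]1=[N:1][N:8](C)[C:3]2(CCC2)[O:7]1` two bonds have to be made, C9-O7 and N8-C3, and none has to be broken outright. The step drawn here, read from left to right, is a 1,3-dipolar cycloaddition of a nitrile imine to a carbonyl group.

The first partner is `CC(=O)[C:9]#[N+:1][N-:8]C`, an open chain with C9, N1 and N8 in a row. C9 carries an acetyl group and is drawn with a triple bond to N1, and it bears no hydrogen. N1 bears the formal plus charge and is joined by a single bond to N8. N8 bears the formal minus charge and a methyl group. The acetyl group has a carbonyl of its own, and that carbonyl is not among the bonds that change.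

The second partner is `C1C[C:3](=[O:7])C1`, cyclobutanone, a four-membered ring of carbon atoms. C3 is the ring carbon with the double bond to O7, and it has a methylene group on either side and no hydrogen.

The two ends of the chain pair with the two atoms of the carbonyl group: C9 bonds to O7, and N8 bonds to C3. C9-N1 goes from a triple bond to a double bond as drawn, and O7-C3 drops to a single bond.

What is new in `CC(=O)[C:9]1=[N:1][N:8](C)[C:3]2(CCC2)[O:7]1` is a five-membered ring of C9, N1, N8, C3 and O7, and it carries no formal charges. C9 bears the acetyl group, O7 and the double bond to N1. N8 bears the methyl group, N1 and C3. C3 is now shared by the new ring and the four-membered ring.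

The geometries come from B3LYP-D3(BJ)/def2-SVP; the barriers, electronic energies in the gas phase, count from the separated molecules. This step's barrier reads 2.8 kcal/mol at B3LYP-D3(BJ)/def2-SVP and 7.4 kcal/mol at ωB97M-V/def2-TZVP, a move by +4.6 kcal/mol. Eight of ten of the 35 steps of its class computed alike show a move between +1.5 kcal/mol and +4.5 kcal/mol, with a median of +2.4 kcal/mol: this step lies over the upper end of that span. What to allow for on a next step of this class computed alike: 2.1 kcal/mol around the barrier at B3LYP-D3(BJ)/def2-SVP with the class's median added, as in eight of ten or more of these steps. On this step itself 2.8 kcal/mol with the median added gives 5.2 kcal/mol, 2.2 kcal/mol from the 7.4 kcal/mol at ωB97M-V/def2-TZVP: outside that allowance; with nothing added the two barriers lie 4.6 kcal/mol apart; this step is one of the 35 steps counted.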